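Start with the groups at the reacting atoms, as drawn: `C/[N:2]=[C:6](C(F)F)/[CH:5]=[CH:4]\[O:7][Si:3](C)(C)C>>C[N:2](/[C:6](C(F)F)=[CH:5]\[CH:4]=[O:7])[Si:3](C)(C)C`. The step drawn here, read from left to right, is a 1,5-shift of a silyl group from oxygen to nitrogen.

The left side is one open chain, neutral, with no ring anywhere. N2 carries a methyl group and is double-bonded to C6: this end of the chain is an imine. C6 carries a difluoromethyl group, whose carbon holds two fluorines and one hydrogen, and its remaining neighbour is C5. C5 and C4 are the two carbons of an alkene, each with one hydrogen. C4 carries O7, and O7 carries Si3, which holds three methyl groups: this end of the chain is a silyl enol ether. Read along the backbone, the reacting atoms run N2, C6, C5, C4, O7, five atoms with two double bonds in alternation, and the silicon sits on the O7 end.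

The two sides are isomers. One bond forms and one breaks: N2-Si3 forms, and O7-Si3 breaks. Si3 keeps its three methyl groups. The four bonds of the backbone all change order. C6-C5 rises to a double bond, and so does C4-O7. N2-C6 drops to a single bond, and so does C5-C4. The methyl group on N2 and the difluoromethyl group on C6 stay attached, and none of their bonds is among those that change.

New on the right: N2 bears three single bonds, to its methyl group, to Si3 and to C6, an enamine nitrogen with silicon on it. C4 with its hydrogen and O7 form an aldehyde group, and O7 bears nothing else.

B3LYP-D3(BJ)/def2-SVP for energies, geometries and harmonic frequencies alike, an ideal gas at 298.15 K and 1 atm; in this class one molecule passes through the saddle point, and barriers count from the reactant at its lowest located minimum. From electronic to Gibbs free energy a barrier adds three changes: zero-point energy, thermal enthalpy, and entropy times minus the temperature. In electronic energy 10.3 kcal/mol, in free energy 13.3 kcal/mol: this reaction's correction comes to +3.0 kcal/mol. One molecule keeps its translation and nearly all its rotation: the entropy term alone comes to +3.2 kcal/mol. 46 reactions counted for the class: a median correction of +2.3 kcal/mol, four in five between +1.7 kcal/mol and +3.6 kcal/mol; here it lies inside that range. Adding 2.3 kcal/mol to the electronic barrier of each of these reactions gave the one in free energy to within 1.3 kcal/mol in at least four cases in five: the margin to keep. 10.3 kcal/mol plus 2.3 kcal/mol makes 12.6 kcal/mol; computed: 13.3 kcal/mol; the gap, 0.7 kcal/mol, lies inside the margin.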